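How high is the barrier for the step on our board? Let us write the step out in full and read it together: `c1nc(c2n1c(n([n:8]n2)-c1c2ccccc2ccc1)=O)C(N)=O.[Br:6][CH2:7]c1ccc(F)cc1>>c1c(ccc(F)c1)[CH2:7][n+:8]1n(c(=O)n2cnc(C(N)=O)c2n1)-c1c2c(ccc1)cccc2.[Br-:6]`. What happens here is a displacement of halide from an alkyl halide by the ring nitrogen of a pyridine-type ring.

We take the substrate's skeleton. It is a fused bicycle, a five-membered ring sharing a bond with a six-membered ring. N8 stands in the ring that carries the carbonyl group. Both of its ring neighbours are nitrogens, and one of those bears the naphthyl group. The primary amide group sits on the other ring, away from N8. Now we look at the fluorobenzyl bromide. C7 is a methylene carbon joined to Br6 and to a benzene ring, and the fluorine stands para to that carbon on the ring.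

One bond forms, N8-C7, and one breaks, C7-Br6. In the products, N8 bears a formal positive charge and bromide is the anion. This leaves us several questions for the board. How long are the two bonds at the transition state? How straight is the line through the three reacting atoms? Which partner gives up charge?

We need two reference pictures for the lengths, and the calculation shows C7-Br6 at 1.96 Å at the start of the path and an N8-C7 distance of 1.51 Å at the product end of the path. Now we turn to the saddle point itself. The optimised structure has 1.81 Å for N8-C7 and 2.86 Å for C7-Br6 in the transition structure. For the line through the three atoms, we read N8-C7-Br6 at 151° in the transition structure.

What do those distances amount to in bonding terms? For our purposes here, GFN2-xTB gave both the charges and the Wiberg bond orders. On that footing, the calculation returns N8-C7 with a bond order of 0.60 at the saddle point and C7-Br6 with a bond order of 0.13.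

And the charge? In the calculation, the substrate has given up charge at the transition state, and the fluorobenzyl bromide has taken up charge at the transition state.

We come back to the question we wrote at the top of the board. Coordinates and energies rest on the neural network potential OrbMol v2. For the energy, the zero is the complex of the two partners, in gas-phase free energy (low modes treated after Grimme, 298 K, 1 atm), save where noted. For the step we have drawn, the calculation returns a barrier that comes to 44.3 kcal/mol. One initial conformer underlies the barrier. The potential was fitted to ωB97M-V in def2-TZVPD.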